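Start from the drawing, `C/[N:5]=[CH:7]/[C:6](C#N)=[C:9](/C)[CH3:4]>>C[NH:5]/[CH:7]=[C:6](/C#N)[C:9](C)=[CH2:4]`: N5 carries a methyl group, C6 carries a cyano group, and C9 carries a methyl group beside the methyl carbon C4, which holds H4. As drawn, from left to right, this step is a [1,5] sigmatropic shift of hydrogen from a methyl group, cis to the imine carbon and facing the lone pair of nitrogen, to the nitrogen of a 1-azadiene, giving a dienamine. The reactant `C/N=C/C(C#N)=C(C)C` is the azadiene, an open chain with double bonds at C7-N5 and C9-C6, joined through C6-C7. The product `[CH2:4]=[C:9](C)/[C:6](C#N)=[CH:7]\[NH:5]C` is the dienamine, also an open chain, with the former H4 on N5 and a methylene end at C4. There is one molecule on each side, and both have the same atoms. The atoms that carry the change run C4, C9, C6, C7, N5, five in a row, with H4 at one end of that row on the left of the arrow and at the other end on the right. On the product side H4-N5 is new, and H4-C4 is gone. C4-C9 rises to a double bond. C6-C7 rises to a double bond. C9-C6 drops to a single bond. C7-N5 drops to a single bond. Each reaction energy is the difference between the reactant and the product, each at its lowest located minimum: what the product side has, less what the reactant side has; the class is one in which one molecule becomes another; a single level serves throughout, B3LYP-D3(BJ)/def2-SVP in the gas phase, for geometries and harmonic frequencies too. The electronic reaction energy of this step, 0.0 kcal/mol, becomes 1.1 kcal/mol with zero-point energy: the correction amounts to +1.1 kcal/mol. Zero-point energy is what vibrations hold even at absolute zero; the number of molecules stays the same, so no free motion is traded for vibration: the correction comes from vibrations that have grown stiffer or softer. Over 14,077 computed steps of every class in which one molecule becomes another (up to 26 non-hydrogen atoms), 0.0 kcal/mol is the median correction, and from -0.9 kcal/mol to +1.8 kcal/mol lie four in five; without a class to go by, the estimate is the electronic reaction energy itself, give or take 1.8 kcal/mol. Narrowed to this class (71 counted steps) the median correction is +0.9 kcal/mol and four in five fall between +0.8 kcal/mol and +1.2 kcal/mol; this step's own correction lies inside that range. The finer rule puts the reaction energy with zero-point energy of a further step of the class at its electronic reaction energy plus 0.9 kcal/mol, margin 0.3 kcal/mol, as far as that range reaches from the median; what the margin covers is the correction's spread, not the error of a reaction energy. Here the rule by the count of molecules leaves 0.0 kcal/mol as it stands, and the calculation gives 1.1 kcal/mol: a gap of 1.1 kcal/mol, inside that rule's margin of 1.8 kcal/mol. With the class's median instead, 0.0 kcal/mol plus 0.9 kcal/mol makes 0.9 kcal/mol, 0.2 kcal/mol away from the computed 1.1 kcal/mol, inside the class's margin of 0.3 kcal/mol; on this step the class's rule is the closer of the two.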